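The question: how does the sulfide react with the bromide in `C[S:7]CC1OCCO1.COC[CH2:8][Br:9]>>COC[CH2:8][S@+:7](C)CC1OCCO1.[Br-:9]`, and how high is the barrier on the way?

S7 carries a methyl group and a methylene group, and that methylene leads on to a five-membered ring holding two oxygen atoms. C8 is a methylene carbon with Br9 on it, and its neighbouring carbon is another methylene that bears a methoxy group. Between the two molecules one new bond is needed and one old bond has to go: S7-C8 forms and C8-Br9 breaks. On the right of the arrow S7 holds three carbon substituents and a positive charge, and Br9 stands alone as an anion. The step drawn here, read from left to right, is a bimolecular alkylation of a sulfide by an alkyl halide to a sulfonium salt.

From the structures alone, the forecaster reasoned that the sulfur should be only a moderately good nucleophile, since it would attack as a neutral atom. It thought that the oxygen on the carbon next to C8 would pull electron density away and push the barrier a little above that of a plain ethyl bromide. The forecaster reasoned that the transition state should be late, since neutral reactants would end as ions. The forecaster argued that the sulfur would have to close in first, so S7-C8 should change before C8-Br9. The forecaster expected a single transition state and a path of one stage.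

Now the path itself, read from the reactant end. Barriers are counted from the complex of the two partners; unless something else is named they are given in electronic energy, in a conductor-like polarizable continuum model of acetonitrile, at B3LYP-D3(BJ)/ma-def2-SVP (with p functions on hydrogen); the geometries were optimised in that medium too. By bond order is meant the Wiberg bond order in the IAO basis. The bonds to watch are S7-C8 and C8-Br9: at 4% of the stretch of the path in which the bonds change the electronic energy at B3LYP-D3(BJ)/ma-def2-SVP (with p functions on hydrogen) in a conductor-like polarizable continuum model of acetonitrile is 8.7 kcal/mol above the complex of the two partners, with S7-C8 at 2.97 Å (bond order 0.05), C8-Br9 at 2.12 Å (0.87).

Where does the transition state lie? The transition state lies at 48% of the stretch of the path in which the bonds change. On its character, the blind forecast that the transition state would be late does not hold: judged by how far the bond changes have come at the transition state, 47% on average (under 40% early, over 60% late), the transition state is central; the per cent of the stretch says where it lies on the way, which is another measure.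

How high does that saddle stand? The calculation gives a barrier in electronic energy above the complex of the two partners at ωB97M-V/def2-TZVP//B3LYP-D3(BJ)/ma-def2-SVP (with p functions on hydrogen) in a conductor-like polarizable continuum model of acetonitrile that comes to 23.5 kcal/mol. The path's own energies show a barrier in electronic energy above the complex of the two partners at B3LYP-D3(BJ)/ma-def2-SVP (with p functions on hydrogen) in a conductor-like polarizable continuum model of acetonitrile that comes to 18.0 kcal/mol. The blind forecast of 20.0 kcal/mol for the barrier in electronic energy above the complex of the two partners at B3LYP-D3(BJ)/ma-def2-SVP (with p functions on hydrogen) in a conductor-like polarizable continuum model of acetonitrile was 2.0 kcal/mol too high, which counts as a hit.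

Do the two bonds change together or one after the other? S7-C8 reaches half of its change at 57% of the stretch of the path in which the bonds change, and C8-Br9 reaches half of its change at 44% of that stretch. The blind forecast that S7-C8 would change before C8-Br9 along the path has the numbers leaning against it: they put C8-Br9 ahead, though not by enough on every measure for a firm call. Regarding the shape of the path, the forecast that the path would run in one stage holds: the path has a single stage.

Back to S7-C8 and C8-Br9: at 98% of the stretch of the path in which the bonds change the electronic energy at B3LYP-D3(BJ)/ma-def2-SVP (with p functions on hydrogen) in a conductor-like polarizable continuum model of acetonitrile is 2.4 kcal/mol above the complex of the two partners, with S7-C8 at 1.97 Å (bond order 0.88), C8-Br9 at 3.03 Å (0.04). At 98% of that stretch the path is not yet at its end: the energy there lies 8.0 kcal/mol above the minimum at the product end of the path. The step has a reaction energy of -5.6 kcal/mol in electronic energy between the minima at the two ends of the path at B3LYP-D3(BJ)/ma-def2-SVP (with p functions on hydrogen) in a conductor-like polarizable continuum model of acetonitrile.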